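Begin with what sits on or next to the reacting atoms, as drawn. The first partner, `[cH:2]1[cH:7][n:3][n:1][cH:4][n:6]1`, is a six-membered ring with three nitrogens. Inside that ring, C4 stands between N1 and N6, and C7 stands between N3 and C2. The second partner, `C[Si](C)(C)/[CH:5]=[CH:9]/C`, has a double bond between C5 and C9. You will see that C5 carries the trimethylsilyl group and C9 carries the methyl group.

Here is the step as drawn: `[cH:2]1[cH:7][n:3][n:1][cH:4][n:6]1.C[Si](C)(C)/[CH:5]=[CH:9]/C>>C[Si](C)(C)[C@H:5]1[C@H:7]2[CH:2]=[N:6][C@H:4]([N:1]=[N:3]2)[C@@H:9]1C`.

The step drawn here, read from left to right, is a Diels-Alder reaction of an azine with an alkene.

Read the two ends and you can name the changes yourself. Two bonds form, C7-C5 and C4-C9. C5-C9 drops to a single bond, N3-N1 rises to a double bond, and C2-N6 rises to a double bond.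

What would you expect from these structures alone? The forecaster reasoned that the ring would supply the empty orbital and the alkene the filled one. It thought the alkene would be only mildly activated. The forecaster assumed that the ring would have to give up its ring stabilisation at the transition state. It judged the height of the barrier from these two points. The forecaster reasoned that two flanking nitrogens would make C4 the more electrophilic carbon. It reasoned that C9 with its methyl group would be easier to reach than C5 with its silyl group. The forecaster expected C4-C9 to change before C7-C5. It expected one stage through a single transition state. It expected that transition state to be central.

Now follow the path. Barriers are counted from the complex of the two partners; unless something else is named they are given in electronic energy, in the gas phase, at B3LYP-D3(BJ)/def2-SVP. Charges are IAO charges and bond orders are Wiberg bond orders in the IAO basis.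

Fix your eye on C7-C5 and C4-C9. 50% into the stretch of the path in which the bonds change, the electronic energy at B3LYP-D3(BJ)/def2-SVP in the gas phase stands at 21.5 kcal/mol above the complex of the two partners; C7-C5 is 2.18 Å long (bond order 0.36), C4-C9 is 2.18 Å long (0.34).

Where does the transition state lie? The transition state lies at 54% of the stretch of the path in which the bonds change. The blind forecast that the transition state would be central holds: the two forming bonds have made 43% of their change in bond order at the transition state, on average: by that measure (under 40% early, over 60% late) it is central; where it lies on the way, in per cent of the stretch, is another measure.

How high is the climb? In the calculation it comes out as a 23.2 kcal/mol barrier in electronic energy above the complex of the two partners at ωB97M-V/def2-TZVP//B3LYP-D3(BJ)/def2-SVP in the gas phase. Beside it stands a 21.7 kcal/mol barrier in electronic energy above the complex of the two partners at B3LYP-D3(BJ)/def2-SVP in the gas phase. The blind forecast of 24.0 kcal/mol for the barrier in electronic energy above the complex of the two partners at B3LYP-D3(BJ)/def2-SVP in the gas phase came out 2.3 kcal/mol too high.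

Do C7-C5 and C4-C9 change one after the other, or side by side? The blind forecast that C4-C9 would change before C7-C5 along the path does not hold: along the path C7-C5 and C4-C9 change together. C7-C5 is half changed at 59% of the stretch of the path in which the bonds change, and C4-C9 is half changed at 60% of that stretch. As for the shape of the path, the blind forecast that the path would run in one stage holds: along the path the bonds change in one stage.

Now turn to C7-C5 and C4-C9 once more, on the far side of the saddle point. 100% into the stretch of the path in which the bonds change, the electronic energy at B3LYP-D3(BJ)/def2-SVP in the gas phase stands at 2.6 kcal/mol below the complex of the two partners; C7-C5 is 1.67 Å long (bond order 0.89), C4-C9 is 1.65 Å long (0.88).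

At 100% of that stretch the path is not yet at its end: the energy there lies 5.6 kcal/mol above the minimum at the product end of the path. The step as a whole has a reaction energy in electronic energy between the minima at the two ends of the path at B3LYP-D3(BJ)/def2-SVP in the gas phase that comes to -8.2 kcal/mol. On the same geometries the more reliable ωB97M-V/def2-TZVP gives this step a reaction energy of -14.0 kcal/mol.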